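A forecaster working from the drawing would see the structures and the bonds that change, and would see no number of the calculation. The step in view is `CO[C:8](=O)[C@@:9]1(C)[CH:5]=[CH:3][CH:6]=[C:1]1COC(C)=O>>CO[C:8](=O)[C@@:1]1(COC(C)=O)[C:9](C)=[CH:5][CH:3]=[CH:6]1`. The five-membered ring of the reactant has one saturated carbon, C9, which bears the ester group through C8 and also a methyl group. Its neighbour C1 bears the acetoxymethyl group and is joined by a double bond to C6, while the second ring double bond lies between C3 and C5. To reach the product, C8-C9 breaks and C8-C1 forms, which leaves C1 as the new saturated ring carbon. C9-C5 and C6-C3 each rise to a double bond, and C1-C6 and C3-C5 each drop to a single bond. The step drawn here, read from left to right, is a [1,5]-sigmatropic shift of an acyl group around a cyclopentadiene ring.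

The forecaster pictured C8 bridging C9 and C1, since a carbonyl carbon should hold partial bonds to both ring termini at once. The forecaster thought that the carbonyl group would delocalise charge in the bridged geometry, and that this would ease the migration. The forecaster reasoned that the methyl and acetoxymethyl groups were both saturated alkyl-type groups, and that the two ends of the path should lie close in energy. The saddle should then sit near the middle of the path. The methyl group was expected to enrich C9 slightly and the acetoxymethyl group to withdraw slightly at C1. The forecaster expected C8-C1 to be a touch longer than C8-C9 at the saddle, with the difference small.

How high is the climb? The level is ωB97M-V/def2-TZVP//B3LYP-D3(BJ)/def2-SVP in the gas phase and the energies are given in electronic energy, unless something else is named; a barrier is counted from the minimum at the reactant end of the path. With the saddle point and the minima on both sides kept as optimised at B3LYP-D3(BJ)/def2-SVP, the barrier in electronic energy above the minimum at the reactant end of the path in the gas phase comes to 28.6 kcal/mol at B3LYP-D3(BJ)/def2-SVP, 29.7 kcal/mol at M06-2X/6-311+G(d,p), 27.2 kcal/mol at PBE0-D3(BJ)/def2-SVP, 30.3 kcal/mol at ωB97X-D/def2-SVP and 31.2 kcal/mol at ωB97M-V/def2-TZVP. The blind forecast of 22.0 kcal/mol for the barrier in electronic energy above the minimum at the reactant end of the path at ωB97M-V/def2-TZVP//B3LYP-D3(BJ)/def2-SVP in the gas phase came out 9.2 kcal/mol too low. The step as drawn comes with a reaction energy in electronic energy between the minima at the two ends of the path at ωB97M-V/def2-TZVP//B3LYP-D3(BJ)/def2-SVP in the gas phase that comes to -2.4 kcal/mol.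

The next question concerns the geometry of the saddle point, which the calculation characterises by a single imaginary frequency of 583i cm-1. The reactant has a C8-C9 distance of 1.54 Å at the reactant end of the path. The saddle point has a C8-C9 distance of 1.95 Å at the transition state. The forecast of 2.10 Å for C8-C9 came out 0.15 Å too long, which counts as a hit. For the new bond, the optimised saddle point has a C8-C1 distance of 1.93 Å. The forecast of 2.16 Å for C8-C1 came out 0.23 Å too long. The product has a C8-C1 distance of 1.53 Å at the product end of the path. C8-C1 at the transition state, 1.93 Å, and C8-C9, 1.95 Å, are about the same.

How far have the bonds come at that point? By bond order is meant the Wiberg bond order in the IAO basis, by charge the IAO charge, at B3LYP-D3(BJ)/def2-SVP. The saddle point carries C8-C1 with a bond order of 0.41 at the transition state and C8-C9 with a bond order of 0.39. Within the ring it shows C9-C5 with a bond order of 1.34 and C6-C3 with a bond order of 1.44. The ring also carries C1-C6 with a bond order of 1.33 and C3-C5 with a bond order of 1.43. C8-C1 stands at 43% of its change in bond order, and C8-C9 stands at 58% of its change in bond order. C8-C1 makes up 52% of the stretching of the two forming and breaking bonds in the imaginary mode, and C8-C9 makes up 48% of the stretching of the two forming and breaking bonds in the imaginary mode. Along the path the bonds change in one stage. The computed structure has a synchronicity of 0.86 at the transition state. On average the two forming and breaking bonds stand at 50% of their change in bond order at the transition state. The blind forecast that the transition state would be central holds: this is a central transition state.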